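`C[S@@:9](=[O:5])[CH2:7][CH2:2]C=O>>C[S:9][OH:5].O=C[CH:2]=[CH2:7]`

`C[S@:9](=[O:5])[CH2:7][CH2:2]C1CC1>>C[S:9][OH:5].C1CC1[CH:2]=[CH2:7]`

The two reactions shown share their class: either one, taken from left to right as drawn, is a sulfoxide syn elimination.

The formyl member and the cyclopropyl member share one core on the left-hand side: S9 carries a methyl group and O5, and a two-carbon chain runs from S9 through C7 to C2, which bears H2. Each right-hand side holds two molecules: a sulfur compound in which the methyl group and O5 sit on S9 and the former H2 sits on O5, and an alkene containing C2 and C7. The right-hand side has the new bond O5-H2; C2-H2 and C7-S9 are lost, and C2-C7 rises to a double bond. The sulfur-oxygen bond is drawn double on the left-hand side and single on the right-hand side. The one changed group is the formyl group of the formyl member, which is a cyclopropyl group in the cyclopropyl member. On both sides of each reaction this group sits on C2, itself an atom whose bonds change.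

Structures are not part of the comparison: reactants and products are those of B3LYP-D3(BJ)/def2-SVP, and so are the harmonic frequencies; for both members the reaction energy is taken between the separate, relaxed molecules of the two sides, right-hand side less left-hand side; the reaction energies compared come from the single level B3LYP-D3(BJ)/def2-SVP, for the gas phase; which member has the lower, that is the more negative, reaction energy is said only for differences above 1.0 kcal/mol; each free energy is that of ideal gases at 1 atm and 298.15 K; one molecule ends as two in both reactions: translation and rotation are gained at the cost of vibration, a gain of entropy that the free energy counts and the electronic energy does not. Taken in electronic energy, the reaction energy is 11.4 kcal/mol in the formyl member's case and 10.2 kcal/mol in the cyclopropyl member's: the cyclopropyl member is lower in reaction energy by 1.2 kcal/mol. The formyl member's reaction energy in free energy amounts to -3.1 kcal/mol, the cyclopropyl member's to -3.9 kcal/mol: too close to call, the difference being 0.8 kcal/mol. On paper, the cyclopropyl member's reaction forwards and the formyl member's backwards add up to an exchange, whose energy is the cyclopropyl member's reaction energy less the formyl member's. From electronic energy to free energy, -14.5 kcal/mol is the shift of the formyl member's reaction energy and -14.1 kcal/mol that of the cyclopropyl member's; the difference was -1.2 kcal/mol and becomes -0.8 kcal/mol: a change of 0.4 kcal/mol. For this class the count runs over 80 pairs, which draw on 76 reactions: one reaction energy shifts by 15.6 kcal/mol and a pair's difference by 0.8 kcal/mol (median sizes); in eight pairs out of ten the difference changes by 1.4 kcal/mol at most; a lower member is named in electronic energy in 46 pairs; in free energy that member stays lower in 36, gives way in none, and the call is too close in 10; the pairs counted for the class include this pair. For a pair of the class that was not counted, carry the difference in electronic energy over unchanged; eight times out of ten the difference in free energy lies within 1.4 kcal/mol of that; the lower member stays the lower in 36 of 46 pairs that can be ranked; for a single reaction energy the median shift is 15.6 kcal/mol: at least twice a difference's 0.8 kcal/mol; agreement between the two settings is counted; the accuracy of the harmonic treatment is a separate matter. The rule, applied to this pair, misses by 0.4 kcal/mol, within the 1.4 kcal/mol allowed; and a ranking is possible in electronic energy (the cyclopropyl member lower) but not in free energy.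

How often such an estimate holds was counted on some computed cases of the class; for further cases it may hold less often.

With the geometries unchanged, a better level, ωB97M-V/def2-TZVP, gives electronic reaction energies of +17.4 kcal/mol for the formyl member and +18.1 kcal/mol for the cyclopropyl member. By those values the two reaction energies are too close to rank. In free energy, by the same corrections as above, they become +2.9 kcal/mol for the formyl member and +4.0 kcal/mol for the cyclopropyl member, so there the formyl member has the lower reaction energy. In free energy each step is therefore uphill, not downhill.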